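`C1C[C:8](=[O+:5][O-:4])C1.CCCC[NH2:7]`

I start with the drawing. It holds a four-membered carbon ring and a straight butyl chain. C8 is a ring member with two ring methylene groups beside it and no hydrogen of its own. O5 is double-bonded to C8 and carries the formal plus charge, and O4 is bonded to O5 and carries the formal minus charge. N7 stands at the end of the butyl chain, next to a methylene group, and has two hydrogens, H7 among them. Partner A is `[O-:4][O+:5]=[C:8]1CCC1`, which bears O4, O5 and C8, and partner B is `CCCC[NH2:7]`, which bears H7 and N7. The whole change as drawn is `C1C[C:8](=[O+:5][O-:4])C1.CCCC[NH2:7]>>CCCC[NH:7][C:8]1([O:5][OH:4])CCC1`. As drawn, from left to right, this step is an addition of an N-H bond across a carbonyl oxide.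

Lay the two sides next to each other and the bookkeeping is plain. C8-N7 forms, O4-H7 forms and N7-H7 breaks, while C8-O5 drops to a single bond. H7 has to travel from N7 to O4, and that leaves me with some practical questions. Does N7 reach C8 while H7 still sits on N7, or does H7 leave in the same moment? Which partner gives electrons? How high is the climb, and where does the step end?

Take the saddle point, which shows C8-N7 at 2.25 Å and O4-H7 at 1.94 Å and N7-H7 at 1.04 Å at the transition state. To judge those lengths I need the ends of the path. The starting side has N7-H7 at 1.03 Å at the reactant end of the path. The finished molecule has C8-N7 at 1.45 Å at the product end of the path and O4-H7 at 0.98 Å.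

How far has each bond come? Here the charges are IAO charges and the bond orders are of Wiberg's kind, in the IAO basis, at B3LYP-D3(BJ)/def2-SVP. For the new link to carbon, C8-N7 has made 20% of its change in bond order at the transition state. On the hydrogen's side, O4-H7 has made 5% of its change in bond order, and N7-H7 has made 5% of its change in bond order. What of C8-O5? The saddle point has a C8-O5 bond order of 1.45.

Now the sequence of events. Along the path the bonds change in one stage, and along the path C8-N7 changes before N7-H7. For the hydrogen's two bonds, along the path O4-H7 and N7-H7 change together. The transition state is early, and the three forming and breaking bonds have made 10% of their change in bond order on average at the transition state.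

As for the electrons, partner B has given up 0.12 e of charge at the transition state, and partner A has taken up 0.12 e of charge at the transition state.

That leaves the energy. Unless the sentence names something else, read every energy as electronic energy at ωB97M-V/def2-TZVP on geometries from B3LYP-D3(BJ)/def2-SVP in the gas phase and every barrier as measured from the complex of the two partners. The calculation gives a barrier of 1.7 kcal/mol in electronic energy above the complex of the two partners at ωB97M-V/def2-TZVP//B3LYP-D3(BJ)/def2-SVP in the gas phase. Past the saddle point, the step closes with a reaction energy of -38.5 kcal/mol in electronic energy between the minima at the two ends of the path at ωB97M-V/def2-TZVP//B3LYP-D3(BJ)/def2-SVP in the gas phase.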